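`[CH3:9][OH:1].COC[C:3](CC(C)C)=[O:4]>>[CH2:9]=[O:1].COC[C@H:3](CC(C)C)[OH:4]`

`[CH3:9][OH:1].COC[C:3](c1cccc(C(F)(F)F)c1)=[O:4]>>[CH2:9]=[O:1].COC[C@@H:3](c1cccc(C(F)(F)F)c1)[OH:4]`

The two reactions shown share their class: either one, taken from left to right as drawn, is an uncatalysed transfer of two hydrogens from an alcohol to a carbonyl group.

One group separates the two reactions: the substituent on C3, an isobutyl group in the isobutyl member and a substituted phenyl ring in the 3-(trifluoromethyl)phenyl member. In each member the left-hand side holds two molecules, methanol and a ketone whose carbonyl carbon is C3 and whose carbonyl oxygen is O4; in methanol, C9 carries H9 and O1 carries H1. The right-hand side also holds two molecules: formaldehyde, which contains C9 and O1, and a secondary alcohol, with C3 as the carbon bearing the hydroxyl group and O4 as the hydroxyl oxygen. The bonds that change are the same in both members. The right-hand side has H9-C3 and H1-O4, which the left-hand side lacks. H9-C9 and O1-H1 are gone. C9-O1 rises to a double bond, and C3-O4 drops to a single bond. On each side of each reaction, the varied group is attached directly to C3, one of the atoms whose bonds change. In the isobutyl member, a methylene carbon of the group is bonded to C3. In the 3-(trifluoromethyl)phenyl member, a ring carbon is bonded to C3, and the trifluoromethyl group stands further off, at the meta position of the ring.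

The reaction energies compared are electronic ones, from the single level B3LYP-D3(BJ)/def2-SVP; either member's reaction energy is a difference between the separate, relaxed molecules of the two sides: right-hand side less left-hand side; lower means further towards the negative; at 1.0 kcal/mol or less apart, two reaction energies are too close to call; structures are not part of the comparison: reactants and products are the gas-phase ones in both media.

In the gas phase, 5.8 kcal/mol is computed as the reaction energy of the isobutyl member, 7.3 kcal/mol as that of the 3-(trifluoromethyl)phenyl member; the two differ by 1.5 kcal/mol, with the isobutyl member the lower.

The isobutyl member's reaction energy in a conductor-like polarizable continuum model of acetonitrile amounts to 7.2 kcal/mol, the 3-(trifluoromethyl)phenyl member's to 7.6 kcal/mol: too close to call, the difference being 0.4 kcal/mol.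

Subtracting the isobutyl member's reaction energy from the 3-(trifluoromethyl)phenyl member's gives the energy of a formal exchange: the 3-(trifluoromethyl)phenyl member's reaction forwards, the isobutyl member's backwards.

The step from the gas phase to the conductor-like model of acetonitrile changes the reaction energy of the isobutyl member by +1.4 kcal/mol and that of the 3-(trifluoromethyl)phenyl member by +0.3 kcal/mol; with its sign, the difference is +1.5 kcal/mol before and +0.4 kcal/mol after the change, 1.1 kcal/mol apart.

For this class the count runs over 242 pairs, which draw on 215 reactions: one reaction energy shifts by 0.8 kcal/mol and a pair's difference by 0.5 kcal/mol (median sizes); in eight pairs out of ten the difference changes by 1.1 kcal/mol at most; a lower member is named in the gas phase in 153 pairs; in the conductor-like model of acetonitrile that member stays lower in 143, gives way in none, and the call is too close in 10; that count includes this pair.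

Looking ahead to the next pair of this class, take the difference in the conductor-like model of acetonitrile to be its value in the gas phase: within 1.1 kcal/mol of that value eight times out of ten; the ranking is kept in 143 of 153 ranked pairs; one reaction energy alone shifts by 0.8 kcal/mol in the median, more than the 0.5 kcal/mol of a difference but short of double; what is measured is the change of medium, not the error of the continuum model.

Held against that rule, this pair's difference changes by 1.1 kcal/mol, within the rule's 1.1 kcal/mol; the isobutyl member lies lower in the gas phase, while in the conductor-like model of acetonitrile no lower member can be named.

How often such an estimate holds was counted on some computed cases of the class; for further cases it may hold less often.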